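`Cl[C:6]#[N+:7][O-:4].C[C:3]1=[CH:5]CCC1=O`

What happens to the barrier of this cycloaddition when the group on C3 of the cyclopentenone is changed?

Start with the drawings, since a lot can be read there. The dipole is the same in all four members: `[O-:4][N+:7]#[C:6]Cl`, a nitrile oxide with chlorine on its carbon C6, N7 in the middle and the oxygen O4 at the other end. The partner is a cyclopentenone whose double bond runs between C5 and C3. C5 carries one hydrogen and is joined to a ring methylene. C3 is joined to the ketone carbon and carries the group that varies. That group therefore stands on a reacting atom itself, the one that will receive O4, and right next to C5, the atom that will receive C6.

The four partners are `C[C:3]1=[CH:5]CCC1=O` for methyl, `COC(=O)[C:3]1=[CH:5]CCC1=O` for methoxycarbonyl, `CO[C:3]1=[CH:5]CCC1=O` for methoxy and `O=C1CC[CH:5]=[C:3]1Br` for bromo. The methyl and methoxycarbonyl groups are joined to C3 through a carbon atom. In the methoxycarbonyl member that carbon is itself a carbonyl carbon, so C3 stands between two carbonyl groups. The methoxy group is joined to C3 through oxygen, and the bromo group is a single bromine atom on C3.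

The change itself is common to all of them, written here for the methyl member: `Cl[C:6]#[N+:7][O-:4].C[C:3]1=[CH:5]CCC1=O>>C[C@:3]12C(=O)CC[C@H:5]1[C:6](Cl)=[N:7][O:4]2`. Two bonds form, C6-C5 and O4-C3, C6-N7 drops from a triple to a double bond, and C5-C3 drops to a single bond. At the transition state the reacting atoms form a ring of five atoms. In each product the new ring holds C3, C5, C6, N7 and O4, and it shares C3 and C5 with the old ring. C6 keeps its chlorine and C5 keeps its hydrogen, while C3 now bears O4, the varied group, the ketone carbon and C5.

Before any number, what could one read from those groups? The forecaster reasoned that the chlorine on C6 would make the dipole electrophilic, and that any group pushing electron density toward C5 should ease the reaction. The forecaster expected that the methoxy group would do this through the double bond and would give the lowest barrier. The forecaster judged that the small, weakly donating methyl group would come next. It thought that the larger, inductively withdrawing bromo group would sit above methyl. The forecaster expected that the methoxycarbonyl group would stand highest of all, since its conjugation would be broken as C3 pyramidalized and electron density would be drawn away from C5.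

Now for the energies. Energies are given in electronic energy at ωB97M-V/def2-TZVP//B3LYP-D3(BJ)/def2-SVP in the gas phase, unless something else is named, and a barrier is counted from the separated molecules. The four barriers come next. The blind forecast that the barriers would rise in the order the methoxy member, the methyl member, the bromo member and the methoxycarbonyl member does not hold: in rising order of the barrier in electronic energy above the separated molecules at ωB97M-V/def2-TZVP//B3LYP-D3(BJ)/def2-SVP in the gas phase: the methoxy member, 7.6 kcal/mol, and the methoxycarbonyl member, 7.8 kcal/mol, about the same; the methyl member, 9.7 kcal/mol, and the bromo member, 10.4 kcal/mol, about the same. All four lie within a range of 2.8 kcal/mol between the lowest and the highest value of the barrier in electronic energy above the separated molecules at ωB97M-V/def2-TZVP//B3LYP-D3(BJ)/def2-SVP in the gas phase in the series.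

One quantity to try beside them is the energy of the whole step, from the separate reactants to the product. The calculation arrives at a reaction energy of -55.1 kcal/mol in electronic energy between the separate, relaxed molecules of the two sides at ωB97M-V/def2-TZVP//B3LYP-D3(BJ)/def2-SVP in the gas phase for the methyl member. Next to it stands a reaction energy of -53.6 kcal/mol in electronic energy between the separate, relaxed molecules of the two sides at ωB97M-V/def2-TZVP//B3LYP-D3(BJ)/def2-SVP in the gas phase for the methoxycarbonyl member. Then comes a reaction energy of -57.7 kcal/mol in electronic energy between the separate, relaxed molecules of the two sides at ωB97M-V/def2-TZVP//B3LYP-D3(BJ)/def2-SVP in the gas phase for the methoxy member. The remaining value is a reaction energy of -54.2 kcal/mol in electronic energy between the separate, relaxed molecules of the two sides at ωB97M-V/def2-TZVP//B3LYP-D3(BJ)/def2-SVP in the gas phase for the bromo member. Does the reaction energy go along with the barrier here?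

Among the four members, in two of the three pairs that differ in both, the lower barrier in electronic energy above the separated molecules at ωB97M-V/def2-TZVP//B3LYP-D3(BJ)/def2-SVP in the gas phase goes with the lower reaction energy between the separate, relaxed molecules of the two sides, in the other one with the higher: the two do not go one way together; in one further pair the barrier differs though the reaction energy does not.

Now the transition states themselves. Before their geometries and charges, one convention: bond orders are Wiberg bond orders in the IAO basis and charges are IAO charges, at B3LYP-D3(BJ)/def2-SVP. The transition state is early in all four members.

Take the distances one at a time, beginning with the pair C6 and C5. In rising order of the length of C6-C5 at the transition state: the bromo member, 2.17 Å, and the methoxycarbonyl member, 2.17 Å, about the same; the methyl member, 2.24 Å; the methoxy member, 2.28 Å. And O4 with C3? In rising order of the length of O4-C3 at the transition state: the methoxycarbonyl member, 2.48 Å; the methyl member, 2.52 Å, and the bromo member, 2.54 Å, about the same; the methoxy member, 2.70 Å. One member has a fact of its own to add here: at the transition state of the bromo member, C6-C5 is further along than O4-C3. Does the O4-C3 distance go along with the barrier?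

Among the four members, in two of the four pairs that differ in both, the lower barrier in electronic energy above the separated molecules at ωB97M-V/def2-TZVP//B3LYP-D3(BJ)/def2-SVP in the gas phase goes with the shorter O4-C3 distance at the transition state, in the other two with the longer: the two do not go one way together.

Turn to the charges on the two carbons of the old double bond, starting at the atom that meets the dipole's carbon. In rising order of the charge on C5 at the transition state: the methoxy member, -0.17 e; the methyl member, -0.13 e, and the bromo member, -0.12 e, about the same; the methoxycarbonyl member, -0.09 e. The other carbon is the one that bears the varied group. In rising order of the charge on C3 at the transition state: the bromo member, -0.12 e; the methoxycarbonyl member, -0.09 e; the methyl member, -0.01 e; the methoxy member, 0.16 e. Does the charge on C3 go along with the barrier?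

Among the four members, in three of the four pairs that differ in both, the lower barrier in electronic energy above the separated molecules at ωB97M-V/def2-TZVP//B3LYP-D3(BJ)/def2-SVP in the gas phase goes with the more positive charge on C3 at the transition state, in the other one with the more negative.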